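`C[N+:8](C)([O-:6])[CH2:3][CH2:9]C1CCC1`

Two methyl groups sit on N8 and a cyclobutyl group sits on C9 in the step as drawn: `C[N+:8](C)([O-:6])[CH2:3][CH2:9]C1CCC1>>C[N:8](C)[OH:6].C1CC([CH:9]=[CH2:3])C1`. The step drawn here, read from left to right, is a Cope elimination.

What stands on the left? One molecule, the amine oxide `C[N+:8](C)([O-:6])[CH2:3][CH2:9]C1CCC1`. Its nitrogen N8 bears a positive formal charge and its oxygen O6 a negative one. The methylene carbon C3 is bonded to N8, and C9 is the carbon next to C3.

What stands on the right? Two neutral molecules. One is the hydroxylamine `C[N:8](C)[OH:6]`, with the former H9 on O6. The other is the alkene `[CH2:3]=[CH:9]C1CCC1`, with C3 as its methylene end and C9 as the alkene carbon that bears the cyclobutyl group.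

Which bonds are new, and which are gone? One bond forms and two break. H9-O6 is the new bond on the product side. H9-C9 breaks, and C3-N8 breaks. C9-C3 rises to a double bond.

Where do the reacting atoms sit on the left? H9 sits on C9, N8 sits on the neighbouring C3, and O6 sits on N8. C9 bears two hydrogens on the left, H9 among them, and one on the right.

Each reaction energy is the difference between the separate, relaxed molecules of the two sides: what the product side has, less what the reactant side has; the level is B3LYP-D3(BJ)/def2-SVP in the gas phase, for geometries and harmonic frequencies too; the class is one in which one molecule becomes two; free energies are for ideal gases at 298.15 K, each species at 1 atm. This step's reaction energy: 6.4 kcal/mol in electronic energy, -10.6 kcal/mol in free energy; the correction is -17.0 kcal/mol. One molecule ends as two, so vibration has turned into free motion: the entropy term alone comes to -14.0 kcal/mol; zero-point energy and thermal enthalpy make up the other -3.0 kcal/mol of the correction. Taking every class together, over 8,144 computed steps in which one molecule becomes two, none larger than 24 non-hydrogen atoms, -15.1 kcal/mol is the median correction, and from -17.1 kcal/mol to -13.3 kcal/mol lie four in five; so a step of no known class is estimated by its electronic reaction energy less 15.1 kcal/mol, with 2.0 kcal/mol as the margin. That margin comes from the steps counted, most of which lose a small molecule, and does not hold for every class: many steps that split a molecule take off about 18 kcal/mol. Set apart as this class, 66 counted steps show a median correction of -17.1 kcal/mol, with -18.4 kcal/mol to -16.2 kcal/mol for four in five; the step told here stands inside that range. On a further step of the class the estimate of the reaction energy in free energy is its electronic reaction energy less 17.1 kcal/mol, give or take 1.3 kcal/mol (how far that range reaches from its median); the margins told here describe the correction's spread, not the reaction energy's accuracy. Worked on this step, the rule by the count of molecules gives -8.7 kcal/mol; computed: -10.6 kcal/mol; 1.9 kcal/mol apart, inside the count's margin of 2.0 kcal/mol. With the class known, 6.4 kcal/mol less 17.1 kcal/mol comes to -10.7 kcal/mol, which leaves 0.1 kcal/mol to the computed -10.6 kcal/mol, inside the class's margin of 1.3 kcal/mol; here the class's rule comes nearer.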